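`CC[C:9](=[O:2])/[CH:4]=[C:8](/C)[O:6][C:7](=O)c1ccco1`

On the reactant side, an ethyl group sits on the ketone carbon C9, whose carbonyl oxygen is O2; a methyl group sits on C8; and O6 on C8 carries the acyl carbon C7, which bears its own carbonyl oxygen and a furan ring: `CC[C:9](=[O:2])/[CH:4]=[C:8](/C)[O:6][C:7](=O)c1ccco1>>CC/[C:9]([O:2][C:7](=O)c1ccco1)=[CH:4]/[C:8](C)=[O:6]`. As drawn, from left to right, this step is a 1,5-shift of an acyl group between the two oxygens of an enol ester of a 1,3-dicarbonyl compound.

The reactant, `CC[C:9](=[O:2])/[CH:4]=[C:8](/C)[O:6][C:7](=O)c1ccco1`, holds a ketone and an enol ester in one chain: C9 is joined to C4, a carbon with one hydrogen, and C4 is double-bonded to C8. As drawn, C9 and O6 stand on the same side of that double bond. C7 is the atom that changes partners: the O6-C7 bond breaks and the O2-C7 bond forms. The furan ring and the carbonyl oxygen on C7 stay as they are. Along the chain between the two oxygens, O2-C9 drops to a single bond, C9-C4 rises to a double bond, C4-C8 drops to a single bond and C8-O6 rises to a double bond. The product, `CC/[C:9](=[CH:4]/[C:8](C)=[O:6])[O:2][C:7](=O)c1ccco1`, is again a ketone and an enol ester, with the two oxygens in swapped roles. Its new ester link is O2-C7, and C9 now bears the ethyl group, O2 and a double bond to C4, while C8 bears the methyl group and O6 as its carbonyl oxygen. As drawn, O2 and C8 stand on the same side of the new double bond.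

Electronic energies in the gas phase, barriers from the reactant at its lowest located minimum; both levels on geometries from B3LYP-D3(BJ)/def2-SVP. -2.9 kcal/mol: by so much this step's barrier moves from M06-2X/def2-TZVP, 18.4 kcal/mol, to ωB97M-V/def2-TZVP, 15.5 kcal/mol. Of its class 208 steps are computed alike: for them that move has a median of -2.2 kcal/mol, and eight of ten lie between -2.6 kcal/mol and -1.7 kcal/mol: this step lies under the lower end of that span. The barrier at M06-2X/def2-TZVP with the class's median added came within 0.5 kcal/mol of the barrier at ωB97M-V/def2-TZVP in eight of ten or more of these steps: allow for as much on a next step of the class. This step's own sum, 16.2 kcal/mol, misses its barrier at ωB97M-V/def2-TZVP by 0.7 kcal/mol: more than the allowance; taken as it is, the barrier at M06-2X/def2-TZVP misses that at ωB97M-V/def2-TZVP by 2.9 kcal/mol; this step is one of the 208 steps counted.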